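The molecule holds a hydantoin ring, a piperazine ring and a benzene ring, strung in a line: `O=C1NC(=O)[C@H](CCC(=O)[N:5]2[CH2:1][CH2:3][N:6](c3ccc(C(F)(F)F)cc3)[CH2:4][CH2:2]2)N1`. The stereocentre of the hydantoin carries a saturated chain, which ends in an amide carbonyl, and that carbonyl is bonded to N5 of the piperazine. Across the ring, N6 is bonded directly to the benzene ring, and a trifluoromethyl group sits opposite N6 on that benzene ring. The motion is a piperazine ring leaving its chair. The atoms in motion run N5-C1, C1-C3, C3-N6, N6-C4, C4-C2 and C2-N5, with the ring closing at N5. N5 and N6 face each other across the ring, and each takes its substituent along: the amide chain on N5 and the benzene ring on N6. The hydantoin lies at the far end of the chain, away from the moving atoms. The drawing leaves several questions open. Which shapes does the ring take at the ends of the path? How far does it pucker along the way? Does the amide nitrogen N5 keep its geometry? What happens at N6, the nitrogen bonded to the benzene ring? How high is the barrier, and do the ends differ in energy? Read each energy as a gas-phase electronic energy and each barrier as the height above the first minimum. Structures and energies are those of the neural network potential OrbMol v2, which imitates ωB97M-V/def2-TZVPD; only one starting conformer was followed. The two minima are a chair and a twist-boat. The total pucker of the ring moves from 0.55 Å through 0.58 Å at the top to 0.72 Å. The sum of the three bond angles at N5 reads 360° at the top, against about 360° in the chair and about 360° in the twist-boat. The sum of the three bond angles at N6 reads 347° at the top, against about 345° in the chair and about 360° in the twist-boat. The path between the minima crosses a saddle point 7.1 kcal/mol above the start. 0.8 kcal/mol parts the two ends, which count as level. Other ways out of this chair, and the other chair, were not computed.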